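Student: How high is the barrier of this step, and how far does that number differ from one level of theory to the next?

Tutor: Let us start with the structures, and take the drawn reaction as our map: `C[C@@H:2](O)[CH2:3][O:9][CH:4]=[O:7]>>[O+:7]#[C-:4].C[CH2:2]O.[O:9]=[CH2:3]`. C2 carries a methyl group, a hydroxyl group and a hydrogen, and it is bonded to the methylene carbon C3. C3 is joined through O9 to C4, and C4 holds H4 and a double bond to O7. Now compare the two sides. On the right stand three separate molecules, so the chain has come apart in two places. Three bonds break: C2-C3, O9-C4 and C4-H4. One bond forms, C2-H4, so H4 moves from C4 to C2. C3-O9 rises to a double bond, and C3 and O9 end up as `C=O`. C4 and O7 end up as `[C-]#[O+]`. At the saddle point of this step, five of the six named atoms form a ring, and a bond that changes lies outside it. The calculation located that saddle point and the minima on both sides by optimisation at B3LYP-D3(BJ)/def2-SVP; each other level is a single point on those geometries.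

That leaves some questions open. How high is the barrier at the level of the optimisation? What do M06-2X/def2-TZVP and ωB97M-V/def2-TZVP give for the barrier and the reaction energy, and how far does each one shift the barrier?

Take the level of the optimisation to begin with. The level is B3LYP-D3(BJ)/def2-SVP in the gas phase and the energies are given in electronic energy, unless something else is named; a barrier is counted from the minimum at the reactant end of the path. For this step the calculation finds a barrier in electronic energy above the minimum at the reactant end of the path at B3LYP-D3(BJ)/def2-SVP in the gas phase that comes to 91.6 kcal/mol. The passage from the reactant to the three products comes with a reaction energy of 29.9 kcal/mol in electronic energy between the minima at the two ends of the path at B3LYP-D3(BJ)/def2-SVP in the gas phase.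

Now we turn to the single points with M06-2X/def2-TZVP. These give a barrier in electronic energy above the minimum at the reactant end of the path at M06-2X/def2-TZVP//B3LYP-D3(BJ)/def2-SVP in the gas phase that comes to 94.8 kcal/mol. The same single points yield a reaction energy of 28.7 kcal/mol in electronic energy between the minima at the two ends of the path at M06-2X/def2-TZVP//B3LYP-D3(BJ)/def2-SVP in the gas phase. In electronic energy in the gas phase, the change from B3LYP-D3(BJ)/def2-SVP to M06-2X/def2-TZVP//B3LYP-D3(BJ)/def2-SVP raises the barrier, counted from the minimum at the reactant end of the path, by 3.2 kcal/mol.

Then come the single points with ωB97M-V/def2-TZVP. Here the step shows a barrier in electronic energy above the minimum at the reactant end of the path at ωB97M-V/def2-TZVP//B3LYP-D3(BJ)/def2-SVP in the gas phase that comes to 94.2 kcal/mol. For the passage to the three products, these single points yield a reaction energy of 26.3 kcal/mol in electronic energy between the minima at the two ends of the path at ωB97M-V/def2-TZVP//B3LYP-D3(BJ)/def2-SVP in the gas phase. In electronic energy in the gas phase, the change from B3LYP-D3(BJ)/def2-SVP to ωB97M-V/def2-TZVP//B3LYP-D3(BJ)/def2-SVP raises the barrier, counted from the minimum at the reactant end of the path, by 2.6 kcal/mol.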